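What happens to this molecule, and how high is the barrier of the step?

Look at the groups on the reacting atoms of `CC[C:6](=[CH2:7])[N-:9][N+:2]#[C:8]C>>CC[C:6]1=[N:9][N:2]=[C:8](C)[CH2:7]1`: an ethyl group sits on C6, a methyl group sits on C8, and C7 is a methylene end with two hydrogens and no other substituent. The step drawn here, read from left to right, is a 1,5-electrocyclisation of an N-vinyl nitrile imine.

Now read the reactant `[CH2:7]=[C:6](CC)[N-:9][N+:2]#[C:8]C` along its chain, from one end to the other. C7 is joined to C6 by a double bond. C6 carries the ethyl group and a single bond to N9. N9 bears a formal negative charge and no hydrogen, and it is joined by a single bond to N2. N2 bears a formal positive charge and is joined to C8 by a triple bond. C8 carries the methyl group. The atoms C7, C6, N9, N2 and C8 thus make an open chain of five atoms, and its two end atoms, C7 and C8, share no bond in the reactant. The two formal charges stand on neighbouring nitrogens, and the molecule as a whole is neutral.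

Now the changes. The bond C8-C7 forms, joining the two ends of the chain, and no bond breaks. N9-C6 rises to a double bond. C6-C7 drops to a single bond. C8-N2 drops from a triple bond to a double bond. Every hydrogen stays on the carbon that carries it as drawn, and the ethyl and methyl groups stay attached as drawn. Reactant and product hold the same atoms, so one molecule turns into its isomer.

The product `CC[C:6]1=[N:9][N:2]=[C:8](C)[CH2:7]1` is a five-membered ring with no formal charges: C6 bears the ethyl group, C8 bears the methyl group, and C7 is now a ring methylene between them.

Counted from the reactant at its lowest located minimum; in this class one molecule passes through the saddle point; all at B3LYP-D3(BJ)/def2-SVP in the gas phase, the geometries and harmonic frequencies too.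

Vibrations keep half a quantum each even at absolute zero: the zero-point energy; its change on the way to the saddle point goes into the barrier.

In electronic energy 17.8 kcal/mol, with zero-point energy 17.0 kcal/mol: this reaction's correction comes to -0.8 kcal/mol.

Four in five of 99 counted reactions of the class show a correction from -0.8 kcal/mol to -0.5 kcal/mol, median -0.7 kcal/mol.

Among these reactions a correction of -0.7 kcal/mol brought the electronic barrier to the one with zero-point energy, within a margin of 0.2 kcal/mol, in at least four cases in five.

Here: 17.8 kcal/mol less 0.7 kcal/mol leaves 17.1 kcal/mol, against 17.0 kcal/mol computed: 0.1 kcal/mol apart, inside the margin.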